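At the reactant end of the path, before any bond has started to change, there is one molecule, the beta-lactone `C[Si](C)(C)C[C@@H]1COC1=O`. The step as drawn, with labels on the reacting atoms, is `C[Si](C)(C)C[C@@H:9]1[CH2:8][O:6][C:2]1=O>>C[Si](C)(C)C[CH:9]=[C:2]=O.[CH2:8]=[O:6]`. As drawn, from left to right, this step is a [2+2] cycloreversion of a beta-lactone to a ketene and a carbonyl compound.

The lactone holds a ring of four members. Its atoms, in order round the ring, are the carbonyl carbon C2, the ring oxygen O6, the methylene carbon C8 and the substituted carbon C9, which is bonded back to C2. C2 carries the exocyclic carbonyl oxygen, an atom without a label, and no hydrogen. C8 carries two hydrogens and no other group. C9 carries one hydrogen and the trimethylsilylmethyl group, a methylene linked to a silicon atom with three methyl groups; that silicon stands two bonds away from C9. C9 is also the one stereocentre of the molecule, and O6 carries nothing beyond its two ring bonds.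

Two bonds break, both of them in the ring, and they share no atom. C9-C8 breaks. O6-C2 breaks. The other two ring bonds stay in place. C9-C2 rises to a double bond. C8-O6 rises to a double bond. No bond forms between atoms that are unbonded in the lactone.

The same four labelled atoms stand at both ends, and one molecule becomes two. At the product end, C2 and C9 belong to one molecule, C8 and O6 to the other, and no bond joins the two. One product is the ketene `C[Si](C)(C)C[CH:9]=[C:2]=O`, in which C2 has double bonds to C9 and to its carbonyl oxygen, and C9 holds its hydrogen and the trimethylsilylmethyl group. The other product is formaldehyde `[CH2:8]=[O:6]`, made of C8 with its two hydrogens and O6. The silicon group goes with the ketene, and C9, a stereocentre in the lactone, is a doubly bonded carbon in that product.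

The drawn ends name these changes and say nothing of the progress of each between the ends. That is a question for the path: at the saddle point, what share of each change has been made, and where does that share stand among steps of the same class?

Counted from the minimum at the reactant end of the path, the energies are electronic, at B3LYP-D3(BJ)/def2-SVP in the gas phase; how far a bond has come is measured by the share made of its change in Wiberg bond order from end to end of the path. This step's barrier is 56.1 kcal/mol and its reaction energy +33.3 kcal/mol. The saddle point has C9-C8 at 2.39 Å (bond order 0.30) and O6-C2 at 1.79 Å (bond order 0.43). On the mean the two breaking bonds have come 65% of their way at the saddle point; the 143 steps of its class computed alike show a median of 62%, eight of ten between 55% and 68%: this step lies inside that span. Cut in two at their median reaction energy, +25.4 kcal/mol, these steps part so: the less uphill half has its saddle points at a median of 57%, the other half at 65%: in this class the bonds have come less far at the saddle points of the less uphill steps; this step is of the more uphill half. Three classes, computed alike and ordered by their median reaction energies, each with that median and, behind it, the median of how far the bonds have come at its saddle points: 65 steps of the kind a loss of carbon dioxide from a dioxazolone to an isocyanate (the Lossen type): -46.0 kcal/mol, 45%; 66 steps of the kind a transfer of two hydrogens from formic acid to a carbonyl group, drawn as one step: -17.7 kcal/mol, 42%; this step's own class, 143 steps: +25.4 kcal/mol, 62%. In this step's class the bonds have come within 7 points of the class's median in eight of ten or more of the steps: so much to allow for on a next step of the class; less far the less uphill that next step is.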